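`c1cc(-c2cn[c:7]([N:6]=[N+:1]=[N-:3])[n:4]c2)ccn1`

N4-N3 is the one bond that has to be made in `c1cc(-c2cn[c:7]([N:6]=[N+:1]=[N-:3])[n:4]c2)ccn1>>c1cc(-c2cn[c:7]3[n:6][n:1][n:3][n:4]3c2)ccn1`. Nothing has to break outright as drawn: every link between atoms on the left is still there on the right. What changes is the order of some of those links: C7-N6 gains double-bond character, and N6-N1 drops toward a single bond.

Take the left-hand side piece by piece. The starting material is a pyrimidine ring with two groups on it, one across the ring from the other. C7, the carbon between the two ring nitrogens, carries the azide group, a chain of N6, N1 and N3 joined to the ring through N6. The carbon across the ring from C7 carries a second six-membered ring, one of five carbons and one nitrogen, attached at the position across from that nitrogen. That second ring bears no labels, and none of its bonds changes in this step.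

The azide group is drawn with a plus charge on the middle nitrogen, N1, and a minus charge on the end nitrogen, N3. N4 is one of the two ring nitrogens bonded to C7. Walk along the atoms from N4: C7, N6, N1, N3. Those five atoms are linked in a row, so joining the two ends closes a ring.

The product `c1cc(-c2cn[c:7]3[n:6][n:1][n:3][n:4]3c2)ccn1` has a five-membered ring of four nitrogens and one carbon, fused to the six-membered ring. The two rings share C7 and N4. The product is drawn with no formal charges. No second molecule takes part: both sides hold the same atoms, and one molecule simply closes on itself. What does that ring closure cost?

Each number in a solvent rests on single points at the gas-phase geometries, in electronic energy at B3LYP-D3(BJ)/def2-SVP, and is set against the gas phase; the barrier is counted from the minimum at the reactant end of the path; up to 0.5 kcal/mol counts as about the same. For this ring closure the calculation finds a barrier of 25.1 kcal/mol in the gas phase. For acetonitrile, the conductor-like model lowers the barrier by 2.1 kcal/mol; SMD lowers it by 3.1 kcal/mol. For toluene, the conductor-like model lowers the barrier by 1.0 kcal/mol; SMD lowers it by 1.7 kcal/mol. Acetonitrile leaves the barrier 1.1 kcal/mol below where toluene leaves it, both in the conductor-like model. The charges are IAO charges. The labelled atoms are C7, the ring carbon that carries the azide group, N4, the ring nitrogen beside it, and the azide nitrogens N6, N1 and N3; at them N4-N3 forms, C7-N6 gains double-bond character and N6-N1 drops toward a single bond. At the transition state the labelled atoms bear 0.38 e less charge, signs aside, than at the reactant end of the path. Of every 100 of the 7,221 steps computed alike whose labelled atoms bear over 0.10 e less charge, signs aside, at the transition state, acetonitrile in the conductor-like model lowers the barrier in 31, leaves it about the same in 37 and raises it in 32: this step is one of the 31 with the lower barrier; in SMD acetonitrile lowers this step's barrier.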